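The ring of atoms in which the bonds change has five members at the saddle point, and the reaction as drawn names them: `Cl[C:1]#[N+:9][O-:4].CC(C)C(=O)[CH:8]=[CH2:7]>>CC(C)C(=O)[C@H:8]1[C:1](Cl)=[N:9][O:4][CH2:7]1`. Three of them, C1, N9 and O4, come from the nitrile oxide `[O-][N+]#CCl`. The other two, C8 and C7, come from the vinyl ketone `C=CC(=O)C(C)C`.

What does each partner bring to that ring? In the nitrile oxide, C1 carries the chlorine and a triple bond to N9, and N9 carries O4. N9 bears the formal plus charge and O4 the formal minus charge. In the ketone, C8 is the alkene carbon joined to the carbonyl carbon, and C7 is the terminal methylene. The carbonyl group, the isopropyl group beyond it and the chlorine all stand outside the ring of reacting atoms.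

Which end meets which? The product answers that as drawn: C1 is bonded to C8, and O4 is bonded to C7. So the carbon of the nitrile oxide goes to the alkene carbon that bears the ketone, and the oxygen goes to the methylene end.

What happens to each bond? C1-C8 forms, and O4-C7 forms in the same step. C1-N9 drops to a double bond, and C8-C7 drops to a single bond. O4-N9 is drawn single on both sides of the arrow.

What stands at the end? The product `CC(C)C(=O)[C@@H:8]1[CH2:7][O:4][N:9]=[C:1]1Cl` holds a ring of five atoms, running O4, N9, C1, C8, C7. The chlorine stays on C1, which now has a double bond to N9. C8 keeps its hydrogen and the ketone side chain and is a stereocentre as drawn. C7 is now a methylene bonded to O4, and the formal charges on N9 and O4 are absent.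

How high is the pass between these two sides? In the transition state on that pass, the ketone's carbonyl group is s-trans to the reacting C8-C7 double bond.

Energies are electronic, at B3LYP-D3(BJ)/def2-SVP; the barrier is counted from the complex of the two partners; each number in a solvent rests on single points at the gas-phase geometries and is set against the gas phase; 0.5 kcal/mol or less counts as about the same. For this addition the calculation gives a barrier of 9.1 kcal/mol in the gas phase. For acetonitrile, the conductor-like model raises the barrier by 0.1 kcal/mol; SMD lowers it by 0.4 kcal/mol: both count as about the same as in the gas phase. For toluene, the conductor-like model raises the barrier by 0.1 kcal/mol; SMD lowers it by 0.1 kcal/mol: both count as about the same as in the gas phase. In the conductor-like model the barrier comes out about the same in acetonitrile and in toluene: 0.0 kcal/mol apart.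

Charges are IAO charges. The labelled atoms as drawn are C1, N9 and O4 of the nitrile oxide and C8 and C7 of the ketone, and at them C1-C8 and O4-C7 form, C1-N9 drops to a double bond, C8-C7 drops to a single bond and O4-N9 stands single as drawn. At the transition state the labelled atoms bear 0.19 e less charge, signs aside, than at the reactant end of the path. Take 100 steps computed alike whose labelled atoms bear over 0.10 e less charge, signs aside, at the transition state: acetonitrile in the conductor-like model lowers the barrier in 31 of them, leaves it about the same in 36 and raises it in 33; this step is among the 36 with about the same barrier; in SMD acetonitrile leaves this step's barrier about the same.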